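What has to change in `CC[C@H:7]([CH:5]=[CH2:1])[N+:9](C)(C)[O-:4]>>CC/[CH:7]=[CH:5]/[CH2:1][O:4][N:9](C)C`, and which atoms take part?

The bond to be made is C1-O4, and the bond to be broken is C7-N9. The step drawn here, read from left to right, is a [2,3]-Meisenheimer rearrangement of an allylic amine oxide. The reactant is an overall neutral molecule with two formal charges, a plus on N9, which carries two methyl groups, and a minus on O4. C7 bears an ethyl group and is a stereocentre as drawn, and C5 and C1 make up the vinyl group attached to it, with C1 as the methylene end. The product is an open-chain molecule with both formal charges gone, in which O4 bridges C1 and N9. C7-N9 breaks, which takes the nitrogen off the stereocentre, and C1-O4 forms at the methylene end. C1-C5 drops to a single bond and C5-C7 rises to a double bond, drawn trans, with the ethyl group on C7 and the C1 methylene on C5. C7 is now an alkene carbon carrying one hydrogen.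

Both reaction energies are taken between the reactant and the product, each at its lowest located minimum, the reactant side's energy being taken off the product side's; the class is one in which one molecule becomes another; a single level serves throughout, B3LYP-D3(BJ)/def2-SVP in the gas phase, for geometries and harmonic frequencies too. This step's reaction energy is -16.5 kcal/mol in electronic energy and -17.0 kcal/mol with zero-point energy: a correction of -0.5 kcal/mol. Zero-point energy is what vibrations hold even at absolute zero, and the correction is its change from the reactant side to the product side; the number of molecules stays the same, so no free motion is traded for vibration: the correction comes from vibrations that have grown stiffer or softer. Across all classes, over 17,607 computed steps in which one molecule becomes another (none larger than 26 non-hydrogen atoms), the middle one of the corrections is 0.0 kcal/mol; four in five stay between -0.9 kcal/mol and +1.9 kcal/mol; so the rule by the count of molecules reads, for a step of no known class: its electronic reaction energy unchanged, with 1.9 kcal/mol as the margin. Among 91 counted steps of this class the median correction is -0.6 kcal/mol; -1.0 kcal/mol to -0.1 kcal/mol holds four in five; the step told here stands inside that range. Knowing the class sharpens the estimate: take 0.6 kcal/mol off the electronic reaction energy of a further step to reach the one with zero-point energy, margin 0.5 kcal/mol, and at least four in five of the counted corrections lie that near the median; a margin here is on the correction alone, not on the reaction energy's own accuracy; the class's margin, 0.5 kcal/mol, is more than half of its median correction's 0.6 kcal/mol: the class's rule tells the sign of the correction rather than its size. On this step the rule by the count of molecules adds nothing: -16.5 kcal/mol against -17.0 kcal/mol computed, 0.5 kcal/mol apart, inside the count's margin of 1.9 kcal/mol. With the class's median instead, -16.5 kcal/mol less 0.6 kcal/mol makes -17.1 kcal/mol, 0.1 kcal/mol away from the computed -17.0 kcal/mol, inside the class's margin of 0.5 kcal/mol; of the two the class's rule lands nearer.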